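`COc1ccc([C:1](=[O:2])[SiH3:5])cc1>>COc1ccc([C:1][O:2][SiH3:5])cc1`

`c1coc([C:1](=[O:2])[SiH3:5])n1>>c1coc([C:1][O:2][SiH3:5])n1`

Each of the two reactions drawn here, read from left to right, is a 1,2-shift of silicon from carbon to oxygen in an acylsilane.

The single change between the two structures is the group on C1: the 4-methoxyphenyl member carries a 4-methoxyphenyl ring there, and the oxazol-2-yl member carries an oxazol-2-yl ring. The rest of each starting molecule is common to both: the carbonyl carbon C1 is double-bonded to the oxygen O2 and bonded to the silicon Si5, whose three remaining bonds go to hydrogen. The 4-methoxyphenyl ring is a benzene ring of six carbons with a methoxy group at the para position. The oxazol-2-yl ring has five atoms, three carbons, one oxygen and one nitrogen, and the carbon that carries the acyl group lies between the oxygen and the nitrogen. In both reactions the Si5-O2 bond forms, the Si5-C1 bond breaks, and C1-O2 drops to a single bond. The varied group stands directly on C1, an atom that loses a bond, and stays bonded to it. None of the ring bonds changes as drawn. The products are siloxycarbenes: C1 ends up with two bonds, one to the ring and one to O2, and O2 links C1 to Si5.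

The numbers compared are electronic energies in the gas phase; the geometries come from B3LYP-D3(BJ)/def2-SVP for both levels; a gap is called only where it is larger than 1.0 kcal/mol; the two barriers have one kind of zero: the reactant at its lowest located minimum. At B3LYP-D3(BJ)/def2-SVP the barrier is 33.9 kcal/mol for the 4-methoxyphenyl member and 39.4 kcal/mol for the oxazol-2-yl member: the 4-methoxyphenyl member has the lower one, by 5.5 kcal/mol. The 4-methoxyphenyl member's barrier stands at 27.2 kcal/mol and the oxazol-2-yl member's at 33.5 kcal/mol at ωB97M-V/def2-TZVP; the 4-methoxyphenyl member's is the lower by 6.3 kcal/mol. With the change of level the 4-methoxyphenyl member's barrier moves by -6.7 kcal/mol and the oxazol-2-yl member's by -5.9 kcal/mol: the gap (the oxazol-2-yl member's barrier less the 4-methoxyphenyl member's) goes from +5.5 kcal/mol to +6.3 kcal/mol and so moves by 0.8 kcal/mol. Among 98 counted pairs that 80 reactions of the class form, a single barrier moves by a median of 6.8 kcal/mol, the gap of a pair by a median of 0.5 kcal/mol, signs left aside; eight of ten gaps keep within 1.0 kcal/mol; the order that is called at B3LYP-D3(BJ)/def2-SVP, in 60 pairs, stands at ωB97M-V/def2-TZVP in 54, is turned round in none and is too close to call in 6; this pair is one of those counted. For a further pair of this class, carry the gap over from B3LYP-D3(BJ)/def2-SVP to ωB97M-V/def2-TZVP unchanged and allow 1.0 kcal/mol, which covers eight cases of ten; a single barrier is another matter: its median move, 6.8 kcal/mol, is at least twice the gap's, 0.5 kcal/mol; these numbers leave aside how near either level comes to the truth. Here the gap moves by 0.8 kcal/mol and so lies within the 1.0 kcal/mol that eight of ten keep; and the order stands: the lower barrier is the 4-methoxyphenyl member's at B3LYP-D3(BJ)/def2-SVP and at ωB97M-V/def2-TZVP.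

How often such an estimate holds was counted on some computed cases of the class; for further cases it may hold less often.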